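The question: which bonds change in the step `[CH2:6]=[O+:5][O-:4].c1cc([CH:8]=[CH2:1])cs1>>c1cc([C@H:8]2[O:4][O:5][CH2:6][CH2:1]2)cs1`, and which molecules stand on its two sides?

Two bonds have to be made, C6-C1 and O4-C8, and nothing is broken outright: C6-O5 drops to a single bond, and C1-C8 drops to a single bond.

As drawn, from left to right, this step is a 1,3-dipolar cycloaddition of a carbonyl oxide to an alkene.

The left side holds two molecules. One is the carbonyl oxide, a chain of three heavy atoms: the methylene carbon C6, the central oxygen O5 with a formal positive charge, and the terminal oxygen O4 with a formal negative charge. The other is the alkene, a thiophene ring that bears a vinyl group. In that group C8 is the carbon attached to the ring and carries one hydrogen, while C1 is the methylene end. The right side holds one neutral molecule, a five-membered ring made of C8, O4, O5, C6 and C1, with the thiophene ring as its one substituent, on C8. The new bond C6-C1 joins the two methylene carbons, and the new bond O4-C8 joins the terminal oxygen to the ring-bearing carbon. C8 is a stereocentre in the product, drawn as one configuration.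

In this class two molecules become one; both reaction energies are differences between the separate, relaxed molecules of the two sides, product side less reactant side; the level is B3LYP-D3(BJ)/def2-SVP in the gas phase, for geometries and harmonic frequencies too; free energies are for ideal gases at 298.15 K, each species at 1 atm.

The electronic reaction energy of this step, -65.2 kcal/mol, becomes -47.6 kcal/mol in free energy: the correction amounts to +17.6 kcal/mol.

The entropy term alone comes to +13.7 kcal/mol: the product is one molecule where two moved and turned freely, and that motion is now vibration; the rest of the correction, +3.9 kcal/mol, is zero-point energy and thermal enthalpy.

Across all classes, over 22,021 computed steps in which two molecules become one (none larger than 28 non-hydrogen atoms), around a median of +18.1 kcal/mol, four in five of the corrections lie from +16.1 kcal/mol to +19.7 kcal/mol; for a similar step of a class not counted here: add 18.1 kcal/mol to its electronic reaction energy; margin 2.0 kcal/mol. The margin is too narrow for some kinds of joining, though, whose correction is only about 15 kcal/mol.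

Narrowed to this class (241 counted steps) the median correction is +17.9 kcal/mol and four in five fall between +17.2 kcal/mol and +18.6 kcal/mol; the step told here stands inside that range.

With the class known, add 17.9 kcal/mol to a further step's electronic reaction energy to get the one in free energy, with a margin of 0.7 kcal/mol (how far that range reaches from its median); the two margins come from how far the corrections scatter; the error of the level itself is in neither.

Worked on this step, the rule by the count of molecules gives -47.1 kcal/mol; computed: -47.6 kcal/mol; 0.5 kcal/mol apart, inside the count's margin of 2.0 kcal/mol.

By the class's median, -65.2 kcal/mol plus 17.9 kcal/mol, the estimate for this step is -47.3 kcal/mol: a gap of 0.3 kcal/mol to the computed -47.6 kcal/mol, inside the class's margin of 0.7 kcal/mol; on this step the class's rule is the closer of the two.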